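Take the drawing before any number: `c1c2c([n+](c(/C=N/Nc3ccc(C([O-])=O)cc3)c(C)[n+]2[O-:4])[O-])ccc1.C[CH2:2][Br:5]>>c1(C(=O)[O-])ccc(N/N=C/c2c(C)[n+](c3c(cccc3)[n+]2[O-])[O:4][CH2:2]C)cc1.[Br-:5]`. O4 carries a formal negative charge and sits on a ring nitrogen with a formal positive charge. The ring carbon next to that nitrogen bears a methyl group. A second ring nitrogen carries its own oxygen, with the same pair of formal charges. C2 is a methylene carbon that bears a methyl group and Br5. Between the two sides, O4-C2 forms and C2-Br5 breaks. In the product O4 is bonded to C2, and Br5 is a bromide ion.

As drawn, the step is a halide displacement at carbon by an anion.

What has to be known next? How high is the saddle point of this step? Does one number answer that, or does the answer depend on the kind of energy and on the zero chosen?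

Terms come before numbers: the measure is gas-phase electronic energy, from the separated molecules, except where stated. Both energies and geometries were computed with the neural network potential OrbMol v2.

For the step as drawn, the saddle point carries a 22.0 kcal/mol barrier, in electronic energy, above the separate molecules. The barrier rests on a single initial conformer.

What happens to that figure once vibrations enter? The treatment of low modes after Grimme places the entropy of each vibration between that of a harmonic oscillator and that of a free rotor, closer to the rotor the softer the vibration, while zero-point energy and enthalpy stay harmonic. Free energy (298 K, 1 atm, Grimme's treatment of low modes) instead of electronic energy raises the barrier counted from the separated molecules by 12.9 kcal/mol. The same saddle point then stands at a 34.9 kcal/mol barrier, in free energy, above the separate molecules.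

One question remains open: is the count to begin with the two molecules apart, or with the two partners held together at the reactant side? Counting from the complex of the two partners instead of the isolated molecules adds 5.3 kcal/mol to the electronic barrier. The saddle point carries a 27.3 kcal/mol barrier, in electronic energy, above the complex of both partners. Beside it stands a 28.5 kcal/mol barrier, in free energy, above the partners' complex. The potential was fitted to ωB97M-V with def2-TZVPD.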